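I start with the reactant, `O[CH2:6][N+:2]([O-:7])=[CH2:9]`. N2 carries three things: the oxide oxygen O7, the terminal methylene C9 by a double bond, and the methylene C6. C6 itself bears a hydroxyl group. N2 is drawn with a positive charge, O7 with a negative one.

Now the product, `O[CH2:6][CH2:9][N:2]=[O:7]`. C6 is bonded to C9 there. N2 has let go of C6 and keeps only C9 and O7. Both formal charges are gone.

So I list the changes. C6-C9 forms. C6-N2 breaks. C9-N2 drops to a single bond. N2-O7 rises to a double bond. The hydroxymethyl group moves from nitrogen to the neighbouring carbon.

What does the saddle point look like? C6, N2 and C9 make a three-membered ring of reacting atoms there. N2-O7 lies outside that ring.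

I need an energy convention now: barriers are counted from the minimum at the reactant end of the path; unless something else is named they are given in electronic energy, in the gas phase, at B3LYP-D3(BJ)/def2-SVP. The saddle point and the minima on both sides were optimised at that level, and every other level is a single point on those structures.

Two questions are open. What does the dispersion term do to this barrier? What does the other level do to it?

I take the dispersion term as my opening item: at B3LYP-D3(BJ)/def2-SVP, in electronic energy, the D3(BJ) dispersion term moves the barrier, counted from the minimum at the reactant end of the path, by 0.3 kcal/mol, which counts as about the same.

Next I swap level and basis set at once: in electronic energy in the gas phase, the change from B3LYP-D3(BJ)/def2-SVP to M06-2X/def2-TZVP//B3LYP-D3(BJ)/def2-SVP raises the barrier, counted from the minimum at the reactant end of the path, by 2.7 kcal/mol.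

How high is the barrier itself at each level? In the computed values, keeping the structures of the saddle point and of the minima on both sides as B3LYP-D3(BJ)/def2-SVP gave them, the barrier in electronic energy above the minimum at the reactant end of the path in the gas phase is 55.8 kcal/mol at B3LYP-D3(BJ)/def2-SVP, 56.1 kcal/mol at B3LYP/def2-SVP and 58.4 kcal/mol at M06-2X/def2-TZVP.

That leaves the two ends of the path. How do they stand against each other? At the geometry's own level I find a reaction energy in electronic energy between the minima at the two ends of the path at B3LYP-D3(BJ)/def2-SVP in the gas phase that comes to 6.5 kcal/mol. With the dispersion term left out, the computed value is a reaction energy in electronic energy between the minima at the two ends of the path at B3LYP/def2-SVP//B3LYP-D3(BJ)/def2-SVP in the gas phase that comes to 6.4 kcal/mol. The third level returns a reaction energy in electronic energy between the minima at the two ends of the path at M06-2X/def2-TZVP//B3LYP-D3(BJ)/def2-SVP in the gas phase that comes to 4.2 kcal/mol.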